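In the reaction as drawn, `CO/[C:7](=[N:8]\C)[N-:4][N+:1]#[C:6]C1OCCO1>>CO[c:7]1[n:8](C)[c:6](C2OCCO2)[n:1][n:4]1`, the two atoms that become bonded each carry a substituent: a methyl group sits on N8, and a dioxolane ring sits on C6, attached through the carbon between its two oxygens. The step drawn here, read from left to right, is a ring closure of an N-imidoyl nitrile imine to a 4H-1,2,4-triazole. A methoxy group sits on C7. The reactant is built on a chain that runs from C6 through N1 and N4 to C7 and N8. C6 and N1 share a triple bond, N1 carries a formal positive charge, and N4 carries a formal negative charge. N4 and C7 share a single bond, and C7 and N8, the imidoyl part of the reactant, share a double bond. The product is a neutral molecule with no formal charges: its triazole ring holds the atoms of that chain, and N8 is now a ring nitrogen. The one new bond is C6-N8, which closes this ring, and no bond breaks. In a drawing of the product with localised double bonds, N4-C7 rises to a double bond, C7-N8 drops to a single bond, and C6-N1 is reduced from a triple to a double bond. Geometries, harmonic frequencies and energies are all computed at B3LYP-D3(BJ)/def2-SVP in the gas phase; the two reaction energies told here are taken between the reactant and the product, each at its lowest located minimum, as the product side's energy less the reactant side's; in this class one molecule becomes another. This step's reaction energy: -54.6 kcal/mol in electronic energy, -52.5 kcal/mol with zero-point energy; the correction is +2.1 kcal/mol. Every vibration keeps some energy even at absolute zero, its zero-point energy, and the correction is the change of that energy; the number of molecules stays the same, so no free motion is traded for vibration: the correction comes from vibrations that have grown stiffer or softer. Over 17,607 computed steps of every class in which one molecule becomes another (up to 26 non-hydrogen atoms), 0.0 kcal/mol is the median correction, and from -0.9 kcal/mol to +1.9 kcal/mol lie four in five; a step of an unknown class can go by the rule by the count of molecules: its electronic reaction energy alone, with a margin of 1.9 kcal/mol. In this one class 65 steps are counted: median correction +2.4 kcal/mol, four fifths of them between +2.1 kcal/mol and +2.7 kcal/mol; this step lies at the lower end of that range. Knowing the class sharpens the estimate: add 2.4 kcal/mol to the electronic reaction energy of a further step to reach the one with zero-point energy, margin 0.3 kcal/mol (how far that range reaches from its median: at least four in five of the counted steps stay within that margin); both margins are on the correction between the two kinds of energy, neither on the level's own error. Worked on this step, the rule by the count of molecules keeps -54.6 kcal/mol; the calculation has -52.5 kcal/mol; the two lie 2.1 kcal/mol apart, outside the count's margin of 1.9 kcal/mol. By the class's median, -54.6 kcal/mol plus 2.4 kcal/mol, the estimate for this step is -52.2 kcal/mol: a gap of 0.3 kcal/mol to the computed -52.5 kcal/mol, inside the class's margin of 0.3 kcal/mol; on this step the class's rule is the closer of the two. B3LYP-D3(BJ)/def2-SVP puts this step's electronic reaction energy too high: on the same geometries ωB97M-V/def2-TZVP gives -62.2 kcal/mol.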